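One group differs between these two: the side chain of the terminal alkyne ends in a dimethylcarbamoyl group in one member and in a propyl group in the other, and everything else is identical. Drawn out, the dimethylcarbamoyl member is `C1CC1[N+:2](=[CH2:3])[O-:1].CN(C)C(=O)C[C:9]#[CH:5]>>CN(C)C(=O)C[C:9]1=[CH:5][O:1][N:2](C2CC2)[CH2:3]1` and the propyl member is `C1CC1[N+:2](=[CH2:3])[O-:1].CCCC[C:9]#[CH:5]>>CCCC[C:9]1=[CH:5][O:1][N:2](C2CC2)[CH2:3]1`.

Both groups stand on the methylene carbon bonded to C9. That methylene takes no new bond, and the group itself sits two bonds away from C9, off the reacting atoms. The partner carrying the cyclopropyl ring, `[CH2:3]=[N+:2]([O-:1])C1CC1`, is common to both. Two bonds form, C3-C9 and O1-C5, and C3-N2 drops to a single bond. The drawn product has a five-membered ring of C3, N2, O1, C5 and C9, with a double bond between C5 and C9.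

Open points for this pair. Does a swap two bonds away from C9 touch the barrier at all? Which of the two new bonds feels it, if either? Does the end of the path move?

For the energies, the level is ωB97M-V/def2-TZVP//B3LYP-D3(BJ)/def2-SVP in the gas phase, the energies are given in electronic energy and a barrier is counted from the separated molecules, unless something else is named. On the barrier itself, going from the dimethylcarbamoyl member to the propyl member raises the barrier in electronic energy above the separated molecules at ωB97M-V/def2-TZVP//B3LYP-D3(BJ)/def2-SVP in the gas phase by 3.0 kcal/mol, from 13.0 kcal/mol to 16.0 kcal/mol.

Now the two saddle points, one bond at a time. By bond order is meant the Wiberg bond order in the IAO basis, at B3LYP-D3(BJ)/def2-SVP. The swapped group hangs off the chain on C9. The bond to look at next is C3-C9, then O1-C5. How long is C3-C9 in each member, how far have the two forming bonds come, and how evenly do they change? The two members are about the same in the C3-C9 distance, the mean share of their change in bond order that the two forming bonds have made and the synchronicity, all at the transition state.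

Then O1-C5, the bond to the alkyne's terminal carbon: O1-C5 at the transition state of the dimethylcarbamoyl member, 2.09 Å, is shorter than that bond at the transition state of the propyl member, 2.13 Å. Inside the dimethylcarbamoyl member, which new bond has come further? C3-C9 and O1-C5 are about equally far along at the transition state of the dimethylcarbamoyl member. And where do the saddle points sit along the path? The transition state is early in both members.

Where does each step end, with the new ring closed in both products? The reaction energy in electronic energy between the separate, relaxed molecules of the two sides at ωB97M-V/def2-TZVP//B3LYP-D3(BJ)/def2-SVP in the gas phase for the dimethylcarbamoyl member, -51.1 kcal/mol, is lower than that for the propyl member, -48.8 kcal/mol.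

And the same two barriers from the geometry calculation? The barrier in electronic energy above the separated molecules at B3LYP-D3(BJ)/def2-SVP in the gas phase for the dimethylcarbamoyl member, 7.7 kcal/mol, is lower than that for the propyl member, 11.1 kcal/mol.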